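In `CCC[C:9](=O)[O:5]/[CH:1]=[N:4]/C>>CCC[C:9](=O)[N:4](C)[CH:1]=[O:5]`, N4-C9 forms. O5-C9 breaks. As drawn, from left to right, this step is a Mumm rearrangement. The left side is a single molecule: a butanoyl group, whose carbonyl carbon C9 carries a propyl chain and a doubly bonded oxygen, tied through O5 to C1. C1 bears one hydrogen and is double-bonded to N4, and N4 carries a methyl group. The right side is also a single molecule, an imide, whose nitrogen N4 carries three carbons: the methyl carbon, C9 and C1. C1-O5 rises to a double bond and C1-N4 drops to a single bond, which turns C1 into a formyl carbon. On the product side the butanoyl group sits on N4, and O5 is the oxygen of that formyl group. The geometries come from B3LYP-D3(BJ)/def2-SVP and stay the same at both levels; electronic energies in the gas phase are used throughout; by reaction energy is meant the difference between the reactant and the product, each at its lowest located minimum. At B3LYP/def2-SVP this step's reaction energy is -16.8 kcal/mol; at B3LYP-D3(BJ)/def2-SVP it is -18.8 kcal/mol; the shift is -2.0 kcal/mol. In this class, with 147 steps counted, the median shift is -2.5 kcal/mol, with eight of ten between -3.3 kcal/mol and -1.1 kcal/mol; this step, one of those counted, lies inside that span. On a further step of the class, its reaction energy at B3LYP/def2-SVP less 2.5 kcal/mol stands for the one at B3LYP-D3(BJ)/def2-SVP, usually to within 1.4 kcal/mol (how far the span above reaches from its median); the margin tells how well the one level can stand in for the other in this class, not how accurate either is. This step by the rule: -16.8 kcal/mol less 2.5 kcal/mol comes to -19.3 kcal/mol; the calculation at B3LYP-D3(BJ)/def2-SVP has -18.8 kcal/mol, a gap of 0.5 kcal/mol, inside the margin.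

How often such an estimate holds was counted on some computed cases of the class; for further cases it may hold less often.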